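Two small molecules combine in this step, each bringing its reacting atoms: `CC[C:7]#[N+:2][N-:5]C.OC[C:1]#[CH:4]>>CC[c:7]1[n:2][n:5](C)[c:1](CO)[cH:4]1`. One partner, `CC[C:7]#[N+:2][N-:5]C`, offers the chain C7, N2, N5, with a triple bond drawn between C7 and N2. C7 carries an ethyl group. N2 bears the formal positive charge and has no substituent of its own, while N5 bears the formal negative charge and carries a methyl group. The other partner, `OC[C:1]#[CH:4]`, has a triple bond between C1 and C4. C1 carries the hydroxymethyl group, and C4 carries only a hydrogen.

The step drawn here, read from left to right, is a 1,3-dipolar cycloaddition of a nitrile imine to an alkyne.

Two bonds form, C7-C4 and N5-C1. C7 thus joins the alkyne carbon that bears the hydrogen, and N5 joins the alkyne carbon that bears the hydroxymethyl group. The product, `CC[c:7]1[n:2][n:5](C)[c:1](CO)[cH:4]1`, contains a five-membered ring with two adjacent nitrogens. Going round that ring, the atoms run C7, N2, N5, C1, C4. The ethyl group stays on C7, the methyl group on N5, the hydroxymethyl group on C1 and the hydrogen on C4, so the methyl and hydroxymethyl groups stand on neighbouring ring atoms.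

The structures alone leave the course of the reaction open, and numbers are needed from here on. For these numbers, unless something else is named, barriers are counted from the complex of the two partners and given in electronic energy, in the gas phase, at B3LYP-D3(BJ)/def2-SVP. In addition, the bond orders are of Wiberg's kind, in the IAO basis.

Where on the path does the transition state lie? 17% of the stretch of the path in which the bonds change lies before the transition state. The two forming bonds have made 16% of their change in bond order at the transition state, on average: by that measure (under 40% early, over 60% late) it is early; where it lies on the way, in per cent of the stretch, is another measure.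

What do C7-C4 and N5-C1 look like at the transition state? Once 17% of the stretch of the path in which the bonds change lies behind, the electronic energy at B3LYP-D3(BJ)/def2-SVP in the gas phase has come to 10.9 kcal/mol above the complex of the two partners; C7-C4 measures 2.23 Å (bond order 0.25), N5-C1 measures 2.62 Å (0.15).

How high is the barrier? The calculation gives a 10.9 kcal/mol barrier in electronic energy above the complex of the two partners at B3LYP-D3(BJ)/def2-SVP in the gas phase. Beside it stands a 12.5 kcal/mol barrier in electronic energy above the complex of the two partners at ωB97M-V/def2-TZVP//B3LYP-D3(BJ)/def2-SVP in the gas phase.

The path has a single stage.

Do C7-C4 and N5-C1 change together or one after the other? Along the path C7-C4 changes before N5-C1. C7-C4 has made half of its change by 37% of the stretch of the path in which the bonds change, and N5-C1 has made half of its change by 57% of that stretch.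

The atoms to look at next are again C7 and C4, then N5 and C1. Once 75% of the stretch of the path in which the bonds change lies behind, the electronic energy at B3LYP-D3(BJ)/def2-SVP in the gas phase has come to 51.8 kcal/mol below the complex of the two partners; C7-C4 measures 1.48 Å (bond order 1.12), N5-C1 measures 1.80 Å (0.88).

At 75% of that stretch the path is not yet at its end: the energy there lies 48.8 kcal/mol above the minimum at the product end of the path. The step as drawn comes with a reaction energy that comes to -100.6 kcal/mol in electronic energy between the minima at the two ends of the path at B3LYP-D3(BJ)/def2-SVP in the gas phase.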